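`COC(=O)c1ccc(S[C:3]([O:4][CH2:7][CH:9]=[CH2:6])=[S:2])cc1>>COC(=O)c1ccc(S[C:3](=[O:4])[S:2][CH2:6][CH:9]=[CH2:7])cc1`

`COc1ccccc1S[C:3]([O:4][CH2:7][CH:9]=[CH2:6])=[S:2]>>COc1ccccc1S[C:3](=[O:4])[S:2][CH2:6][CH:9]=[CH2:7]`

The pair shown is made of two reactions of a single class: from left to right as drawn, a [3,3] rearrangement of an O-allylic thiono compound to the S-allylic thiolo compound, drawn as one step each time.

The 4-(methoxycarbonyl)phenyl member and the 2-methoxyphenyl member share one reacting unit: the central carbon C3, bonded to S2, to O4 and to a sulfur atom that links it to a benzene ring, and an allyl chain of C7, C9 and C6. On the left-hand side of each reaction stands the thiono compound, in which O4 carries the allyl chain at C7 and S2 is bonded to C3 alone. On the right-hand side stands the thiolo compound, in which S2 carries the allyl chain at C6 and O4 is bonded to C3 alone. The right-hand side has the new bond S2-C6, and O4-C7 is lost. C3-O4 rises to a double bond and S2-C3 drops to a single bond. C7-C9 rises to a double bond and C9-C6 drops to a single bond.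

The one group that is changed is the substituent on the benzene ring. In the 4-(methoxycarbonyl)phenyl member, a methoxycarbonyl group stands on the ring carbon opposite the one bonded to the linking sulfur atom. In the 2-methoxyphenyl member, a methoxy group stands on a ring carbon adjacent to that one. On the left-hand and right-hand sides alike, the linking sulfur atom and ring carbons lie between each group and C3.

The level B3LYP-D3(BJ)/def2-SVP and the gas phase are common to the four reaction energies; reactants and products keep the structures optimised at B3LYP-D3(BJ)/def2-SVP, where their harmonic frequencies are computed as well; right-hand side less left-hand side, taken between the reactant and the product, each at its lowest located minimum: that is either member's reaction energy; two reaction energies within 1.0 kcal/mol of each other are too close to call; otherwise the more negative one is named as the lower; each free energy is that of ideal gases at 1 atm and 298.15 K.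

For the reaction energy in electronic energy the calculation returns -12.4 kcal/mol for the 4-(methoxycarbonyl)phenyl member and -13.1 kcal/mol for the 2-methoxyphenyl member; the two differ by 0.7 kcal/mol: too close to call.

The 4-(methoxycarbonyl)phenyl member has a reaction energy of -13.4 kcal/mol in free energy, the 2-methoxyphenyl member one of -14.7 kcal/mol; the difference comes to 1.3 kcal/mol, and the lower value belongs to the 2-methoxyphenyl member.

On paper, the 2-methoxyphenyl member's reaction forwards and the 4-(methoxycarbonyl)phenyl member's backwards add up to an exchange, whose energy is the 2-methoxyphenyl member's reaction energy less the 4-(methoxycarbonyl)phenyl member's.

As the kind of energy changes, the 4-(methoxycarbonyl)phenyl member's reaction energy shifts by -1.0 kcal/mol, the 2-methoxyphenyl member's by -1.6 kcal/mol; the difference was -0.7 kcal/mol and becomes -1.3 kcal/mol: a change of 0.6 kcal/mol.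

In this class, where 143 pairs of 121 reactions are counted, signs aside, the median is 0.8 kcal/mol for a reaction energy's shift and 0.5 kcal/mol for a difference's change, and 1.2 kcal/mol bounds the change in eight pairs out of ten; a lower member can be named in electronic energy in 64 pairs: in free energy the same member is lower in 47, the other in 1, and the call is too close in 16; this pair was itself counted.

If a further pair from the class is to be judged, no correction is applied: the difference in electronic energy is taken over in free energy, and eight times out of ten that misses by 1.2 kcal/mol or less; the lower member stays the lower in 47 of 64 pairs that can be ranked; one reaction energy alone shifts by 0.8 kcal/mol in the median, more than the 0.5 kcal/mol of a difference but short of double; whether the harmonic treatment is right in itself, these counts do not say.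

For this pair the rule is off by 0.6 kcal/mol, a miss within the 1.2 kcal/mol that covers eight pairs in ten; no ranking can be given in electronic energy; in free energy the 2-methoxyphenyl member is the lower.

How often such an estimate holds was counted on some computed cases of the class; for further cases it may hold less often.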